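Start with the drawing. The alkyne `[CH:7]#[C:3]C(C)(C)CC#N` ends in C7, which carries one hydrogen. Its inner carbon C3 is joined to a quaternary carbon with two methyl groups and a cyanomethyl arm, and the cyano group sits at the end of that arm. The sulfenic acid `C[S:6][OH:9]` has a methyl group and a hydroxyl group on S6, and H9 is the hydroxyl hydrogen. The step as drawn is `CC(C)(CC#N)[C:3]#[CH:7].C[S:6][OH:9]>>CC(C)(CC#N)[C:3](=[CH2:7])[S@:6](C)=[O:9]`. As drawn, from left to right, this step is a syn addition of a sulfenic acid to an alkyne over five centres, giving the vinyl sulfoxide. On the way to the product `[CH2:7]=[C:3]([S@:6](C)=[O:9])C(C)(C)CC#N`, the new bonds are C3-S6 and C7-H9, and O9-H9 breaks.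

The forecaster reasoned that two new sigma bonds and a strengthened sulfur-oxygen bond would pay for the loss of one alkyne pi bond and the hydroxyl bond. It reasoned that the step should run downhill and that the product would keep an intact alkene. The forecaster expected a barrier from partial cleavage of what it mistook for a fairly strong hydroxyl bond, though in a sulfenic acid this bond is unusually weak. A further penalty would come at C3, where the sulfur would have to approach beside the quaternary carbon. The cyano group was thought to have a small net effect.

Now the height of the climb. The level is ωB97M-V/def2-TZVP//B3LYP-D3(BJ)/def2-SVP in the gas phase and the energies are given in electronic energy, unless something else is named; a barrier is counted from the separated molecules. The calculation finds a barrier in electronic energy above the separated molecules at ωB97M-V/def2-TZVP//B3LYP-D3(BJ)/def2-SVP in the gas phase that comes to 13.0 kcal/mol. The blind forecast of 24.0 kcal/mol for the barrier in electronic energy above the separated molecules at ωB97M-V/def2-TZVP//B3LYP-D3(BJ)/def2-SVP in the gas phase was 11.0 kcal/mol too high.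

From here on the saddle point and the starting molecules stay the same, and only the kind of energy changes. Counting zero-point energy, the calculation has a barrier in electronic energy with zero-point energy above the separated molecules at ωB97M-V/def2-TZVP//B3LYP-D3(BJ)/def2-SVP in the gas phase that comes to 11.5 kcal/mol. Enthalpy comes next, with a barrier in enthalpy above the separated molecules at ωB97M-V/def2-TZVP//B3LYP-D3(BJ)/def2-SVP in the gas phase that comes to 10.8 kcal/mol. The figure that goes into a rate constant is the gap between the saddle point and the starting molecules at a set temperature and pressure. In free energy, the harmonic treatment gives a barrier in free energy (harmonic, 1 atm) above the separated molecules at ωB97M-V/def2-TZVP//B3LYP-D3(BJ)/def2-SVP in the gas phase that comes to 24.3 kcal/mol. Handling the low modes after Grimme gives a barrier in free energy (low modes after Grimme, 1 atm) above the separated molecules at ωB97M-V/def2-TZVP//B3LYP-D3(BJ)/def2-SVP in the gas phase that comes to 24.8 kcal/mol. The standard state comes next, and the harmonic treatment there gives a barrier in free energy (harmonic, 1 M) above the separated molecules at ωB97M-V/def2-TZVP//B3LYP-D3(BJ)/def2-SVP in the gas phase that comes to 22.4 kcal/mol. With the low modes after Grimme, that standard state gives a barrier in free energy (low modes after Grimme, 1 M) above the separated molecules at ωB97M-V/def2-TZVP//B3LYP-D3(BJ)/def2-SVP in the gas phase that comes to 22.9 kcal/mol.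

Last comes where the step leads. The blind forecast of -35.0 kcal/mol for the reaction energy in electronic energy between the separate, relaxed molecules of the two sides at ωB97M-V/def2-TZVP//B3LYP-D3(BJ)/def2-SVP in the gas phase was 6.8 kcal/mol too low. The step has a reaction energy of -28.2 kcal/mol in electronic energy between the separate, relaxed molecules of the two sides at ωB97M-V/def2-TZVP//B3LYP-D3(BJ)/def2-SVP in the gas phase. The path has a reaction energy of -21.4 kcal/mol in electronic energy between the minima at the two ends of the path at ωB97M-V/def2-TZVP//B3LYP-D3(BJ)/def2-SVP in the gas phase. The same path has a reaction energy of -13.6 kcal/mol in electronic energy between the minima at the two ends of the path at B3LYP-D3(BJ)/def2-SVP in the gas phase.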